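Start with what the drawings settle. In `COC(=O)[C@@H:2]([CH3:9])[O:6][CH:3]=[O:8]` and in `[CH3:9][C@@H:2]([O:6][CH:3]=[O:8])C(=O)N(C)C` the formate oxygen O6 sits on C2, and C2 also bears the methyl carbon C9 and a carbonyl group. That carbonyl group is what differs: it carries a methoxy group in the 1-(methoxycarbonyl)ethyl member and a dimethylamino group in the 1-(dimethylcarbamoyl)ethyl member. The carbonyl carbon is bonded to C2, and the varied atom is bonded to that carbonyl carbon. The step, drawn for the first member, is `COC(=O)[C@@H:2]([CH3:9])[O:6][CH:3]=[O:8]>>COC(=O)[CH:2]=[CH2:9].[O:6]=[CH:3][OH:8]`. C2-O6 breaks, H9-C9 breaks and H9-O8 forms. C9-C2 rises to a double bond, O6-C3 rises to a double bond, and C3-O8 drops to a single bond. The reacting atoms form a ring of six atoms at the transition state, with the carbonyl group on C2 s-cis to the forming C9-C2 double bond.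

What should the varied group do to all this? The forecaster reasoned that C2 would carry partial positive charge at the transition state. It reasoned that a carbonyl group on C2 would work against that charge. The forecaster argued that the amide nitrogen would donate its lone pair strongly into its carbonyl, and that the ester oxygen would donate less. It concluded that the dimethylcarbamoyl group would be the weaker acceptor and would oppose the charge less. The forecaster expected the 1-(dimethylcarbamoyl)ethyl member to have the lower barrier, and it guessed a size for the gap.

The level is ωB97M-V/def2-TZVP//B3LYP-D3(BJ)/def2-SVP in the gas phase and the energies are given in electronic energy, unless something else is named; a barrier is counted from the reactant at its lowest located minimum. The blind forecast that the 1-(dimethylcarbamoyl)ethyl member would have the lower barrier holds: the barrier in electronic energy above the reactant at its lowest located minimum at ωB97M-V/def2-TZVP//B3LYP-D3(BJ)/def2-SVP in the gas phase for the 1-(methoxycarbonyl)ethyl member, 54.1 kcal/mol, is higher than that for the 1-(dimethylcarbamoyl)ethyl member, 52.3 kcal/mol. On the size of the gap, the blind forecast of 1.5 kcal/mol for the gap by which the 1-(dimethylcarbamoyl)ethyl member would lie below the other, both barriers taken in electronic energy above the reactant at its lowest located minimum at ωB97M-V/def2-TZVP//B3LYP-D3(BJ)/def2-SVP in the gas phase, came out 0.3 kcal/mol too small, which counts as a hit. Set as one difference, the barrier in electronic energy above the reactant at its lowest located minimum at ωB97M-V/def2-TZVP//B3LYP-D3(BJ)/def2-SVP in the gas phase of the 1-(dimethylcarbamoyl)ethyl member lies 1.8 kcal/mol below that of the 1-(methoxycarbonyl)ethyl member.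

What has to be known now is what each saddle point looks like. The varied group stands close to C2, and the bond to ask about is C2-O6. How long is it at each saddle point? C2-O6 at the transition state of the 1-(dimethylcarbamoyl)ethyl member, 2.07 Å, is longer than that bond at the transition state of the 1-(methoxycarbonyl)ethyl member, 2.02 Å.

Then the hydrogen in transit: what do its two bonds measure? The optimised structure of the 1-(methoxycarbonyl)ethyl member has 1.33 Å for H9-O8 and 1.30 Å for H9-C9 and 2.02 Å for C2-O6 at the transition state of the 1-(methoxycarbonyl)ethyl member. That of the 1-(dimethylcarbamoyl)ethyl member has 1.35 Å for H9-O8 and 1.28 Å for H9-C9 and 2.07 Å for C2-O6 at the transition state of the 1-(dimethylcarbamoyl)ethyl member.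

Lengths are one thing, progress another. By bond order is meant the Wiberg bond order in the IAO basis, at B3LYP-D3(BJ)/def2-SVP. In those terms, how far has each bond come? The two members are about the same in the H9-O8 distance, the H9-C9 distance, the share of its change in bond order that H9-O8 has made, the share of its change in bond order that H9-C9 has made and the share of its change in bond order that C2-O6 has made, all at the transition state. Does the hydrogen leave one partner sooner than it meets the other? At the transition state of the 1-(methoxycarbonyl)ethyl member, H9-C9 and H9-O8 are about equally far along, and H9-C9 and H9-O8 are about equally far along at the transition state of the 1-(dimethylcarbamoyl)ethyl member. Where on the path does the saddle point stand? The transition state is central in both members.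

And where does the step end? The reaction energy in electronic energy between the separate, relaxed molecules of the two sides at ωB97M-V/def2-TZVP//B3LYP-D3(BJ)/def2-SVP in the gas phase for the 1-(methoxycarbonyl)ethyl member, 17.6 kcal/mol, is lower than that for the 1-(dimethylcarbamoyl)ethyl member, 19.0 kcal/mol.

One last question: how do the two barriers compare at the level of the geometries? The barrier in electronic energy above the reactant at its lowest located minimum at B3LYP-D3(BJ)/def2-SVP in the gas phase for the 1-(dimethylcarbamoyl)ethyl member, 46.6 kcal/mol, is lower than that for the 1-(methoxycarbonyl)ethyl member, 48.3 kcal/mol.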